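Six atoms make up the ring in which the bonds change at the saddle point of this step, and the structures name them: `C[C:9]([CH:6]=[CH2:4])=[CH2:5].N#C[C:8]#[CH:2]>>C[C:9]1=[CH:6][CH2:4][CH:2]=[C:8](C#N)[CH2:5]1`. They are C4, C6, C9, C5, C8 and C2. What does the drawing itself demand? Two new bonds are drawn, C4-C2 and C5-C8, and they close a six-membered ring in the product. C6-C9 rises to a double bond. C4-C6 drops to a single bond, and so does C9-C5. C2-C8 is drawn triple on the left and double on the right. The methyl group stays on C9 and the cyano group stays on C8. As drawn, from left to right, this step is a Diels-Alder reaction with an alkyne as the dienophile.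

Where were the geometries found? The saddle point and the minima on both sides were optimised at B3LYP-D3(BJ)/def2-SVP, and each other level in this text is a single point on those geometries. A sceptic now has to ask what a barrier is worth without its level attached. How many kcal/mol does a new basis set bring under one functional's name? And what does a new functional bring on one basis set? The level is B3LYP-D3(BJ)/def2-SVP in the gas phase, the energies are given in electronic energy and a barrier is counted from the separated molecules, unless something else is named.

Take the basis set alone, with the name of the functional kept. Set against B3LYP-D3(BJ)/def2-SVP, B3LYP-D3(BJ)/6-31G(d)//B3LYP-D3(BJ)/def2-SVP lowers the barrier, counted from the separated molecules, by 1.2 kcal/mol; both barriers are in electronic energy in the gas phase. Now take another functional on the original basis set. Set against B3LYP-D3(BJ)/def2-SVP, PBE0-D3(BJ)/def2-SVP//B3LYP-D3(BJ)/def2-SVP lowers the barrier, counted from the separated molecules, by 1.8 kcal/mol; both barriers are in electronic energy in the gas phase. Next comes a third functional, on a basis set of another family. Set against B3LYP-D3(BJ)/def2-SVP, ωB97X-D/6-311+G(d,p)//B3LYP-D3(BJ)/def2-SVP raises the barrier, counted from the separated molecules, by 5.7 kcal/mol; both barriers are in electronic energy in the gas phase. What does a change of basis set do under that third name? Set against B3LYP-D3(BJ)/def2-SVP, ωB97X-D/def2-TZVP//B3LYP-D3(BJ)/def2-SVP raises the barrier, counted from the separated molecules, by 6.4 kcal/mol; both barriers are in electronic energy in the gas phase. The last case is a fourth functional on that same basis set. Set against B3LYP-D3(BJ)/def2-SVP, ωB97M-V/def2-TZVP//B3LYP-D3(BJ)/def2-SVP raises the barrier, counted from the separated molecules, by 6.2 kcal/mol; both barriers are in electronic energy in the gas phase.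

A shift leaves open where each barrier stands, and that still has to be known. The reference is a barrier of 13.8 kcal/mol in electronic energy above the separated molecules at B3LYP-D3(BJ)/def2-SVP in the gas phase. In the same order of levels, the first single point gives a barrier of 12.6 kcal/mol in electronic energy above the separated molecules at B3LYP-D3(BJ)/6-31G(d)//B3LYP-D3(BJ)/def2-SVP in the gas phase. The second brings a barrier of 12.0 kcal/mol in electronic energy above the separated molecules at PBE0-D3(BJ)/def2-SVP//B3LYP-D3(BJ)/def2-SVP in the gas phase. The third comes to a barrier of 19.5 kcal/mol in electronic energy above the separated molecules at ωB97X-D/6-311+G(d,p)//B3LYP-D3(BJ)/def2-SVP in the gas phase. The fourth yields a barrier of 20.2 kcal/mol in electronic energy above the separated molecules at ωB97X-D/def2-TZVP//B3LYP-D3(BJ)/def2-SVP in the gas phase. The fifth gives a barrier of 20.0 kcal/mol in electronic energy above the separated molecules at ωB97M-V/def2-TZVP//B3LYP-D3(BJ)/def2-SVP in the gas phase.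

What of the two ends of the path? Each of the six levels has its own number here as well, and the order stays. The calculation starts from a -69.2 kcal/mol reaction energy in electronic energy between the separate, relaxed molecules of the two sides at B3LYP-D3(BJ)/def2-SVP in the gas phase. Next stands a -70.0 kcal/mol reaction energy in electronic energy between the separate, relaxed molecules of the two sides at B3LYP-D3(BJ)/6-31G(d)//B3LYP-D3(BJ)/def2-SVP in the gas phase. The second single point brings a -80.2 kcal/mol reaction energy in electronic energy between the separate, relaxed molecules of the two sides at PBE0-D3(BJ)/def2-SVP//B3LYP-D3(BJ)/def2-SVP in the gas phase. The third comes to a -70.2 kcal/mol reaction energy in electronic energy between the separate, relaxed molecules of the two sides at ωB97X-D/6-311+G(d,p)//B3LYP-D3(BJ)/def2-SVP in the gas phase. The fourth yields a -69.7 kcal/mol reaction energy in electronic energy between the separate, relaxed molecules of the two sides at ωB97X-D/def2-TZVP//B3LYP-D3(BJ)/def2-SVP in the gas phase. The fifth gives a -69.0 kcal/mol reaction energy in electronic energy between the separate, relaxed molecules of the two sides at ωB97M-V/def2-TZVP//B3LYP-D3(BJ)/def2-SVP in the gas phase.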